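The bonds that have to be made and broken are read off `C[N:4]([C:2]#N)[CH2:3][OH:9]>>C[N:4]=[CH2:3].N#[C:2][OH:9]`: O9-C2 forms, N4-C2 breaks, C3-O9 breaks, and C3-N4 rises to a double bond. A class means here the same pattern of bonds that form, break or change their order, between the same elements; its members are steps of two public data sets, computed anew. The reactant `C[N:4]([C:2]#N)[CH2:3][OH:9]` is an open-chain cyanamide with no ring and no formal charge. Its nitrogen N4 carries three groups: a methyl group, the cyano group through C2, and a hydroxymethyl group through C3. The cyano carbon C2 is bonded to N4 and, by a triple bond, to the unlabelled terminal nitrogen. C3 is a methylene carbon, joined to N4 and to O9, and O9 is the oxygen of a hydroxyl group. As drawn, O9 and C2 stand three bonds apart, linked through C3 and N4. One molecule is drawn on the left and two on the right, with no other reagent on either side. O9 changes its carbon partner, from C3 to C2, and no hydrogen changes its atom in this step. All four bonds on the list lie among the atoms C2, N4, C3 and O9, and at the saddle point these reacting atoms form a ring of four atoms, in the sequence C2, N4, C3, O9. One product is the imine `[CH2:3]=[N:4]C`, new in its C3-N4 double bond, with the methyl group on N4 and two hydrogens on C3. The other is cyanic acid, `N#[C:2][OH:9]`, new in its O9-C2 bond, with the hydroxyl oxygen on C2 beside the triple bond of the former cyano group. The geometries come from B3LYP-D3(BJ)/def2-SVP; the barriers, electronic energies in the gas phase, count from the minimum at the reactant end of the path. This step's barrier reads 82.4 kcal/mol at M06-2X/def2-TZVP and 78.3 kcal/mol at ωB97M-V/def2-TZVP, a move by -4.1 kcal/mol. Among the 143 steps of its class computed alike the median move is -3.2 kcal/mol; between -3.8 kcal/mol and -2.0 kcal/mol lie eight of ten: this step lies under the lower end of that span. For a next step of this class computed alike: add the class's median to the barrier at M06-2X/def2-TZVP and allow for 1.2 kcal/mol: in eight of ten or more of these steps the sum lay that near the barrier at ωB97M-V/def2-TZVP. For this step too the sum came within the allowance: 79.2 kcal/mol, 0.9 kcal/mol from its barrier at ωB97M-V/def2-TZVP; the allowance is the longer of the span's two sides, so a step beyond the span's nearer end can still lie within the allowance; without the median added the miss is 4.1 kcal/mol; this step is itself among the 143 steps counted.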